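Bonds to make and break in `FC(F)(F)c1cccc([C:2]2=[CH:4][CH:8]=[CH:1]C[CH2:5]2)c1>>FC(F)(F)c1cccc([C:2]2=[CH:5]C[CH2:1][CH:8]=[CH:4]2)c1`: H5-C1 forms and H5-C5 breaks. As drawn, from left to right, this step is a [1,5]-sigmatropic hydrogen shift.

The reactant is a cyclohexadiene: six ring carbons, two ring double bonds linked through one single bond, and an aryl substituent on one end of that diene. The aryl group is a phenyl ring with a trifluoromethyl group meta to the point of attachment. Going round the ring: C2 bears the aryl group and no hydrogen, and has its double bond to C4. C4 and C8 each carry one hydrogen and are joined by the single bond of the diene. C8 has its double bond to C1, and C1 carries one hydrogen. C1 is bonded to an unlabelled methylene carbon, which is bonded to C5. C5 is a second methylene carbon, holding H5 and one further hydrogen, and it is bonded to C2.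

Note to self: read along C5, C2, C4, C8, C1, this is a chain of five carbons with H5 at one end in the reactant and at the other end in the product. Along that chain the other bonds change order: C5-C2 rises to a double bond, C4-C8 rises to a double bond, C2-C4 drops to a single bond, and C8-C1 drops to a single bond. The unlabelled methylene keeps both its hydrogens. New in the product: the diene now spans C5, C2, C4 and C8; C1 is a methylene carbon holding the former H5; C5 carries one hydrogen; and the aryl group, still on C2, stands on an inner carbon of the diene.

Barriers from the reactant at its lowest located minimum, in electronic energy, in the gas phase, on geometries optimised at B3LYP-D3(BJ)/def2-SVP. At B3LYP/def2-SVP this step's barrier is 44.7 kcal/mol, at B3LYP-D3(BJ)/def2-SVP 44.1 kcal/mol: a move by -0.6 kcal/mol. In its class, 502 steps computed alike, the same change comes to -1.2 kcal/mol in the median and to between -2.9 kcal/mol and +0.6 kcal/mol in eight of ten: this step lies inside that span. In eight of ten or more of these steps the class's median, added to the barrier at B3LYP/def2-SVP, gave the barrier at B3LYP-D3(BJ)/def2-SVP to within 1.8 kcal/mol: on a next step of the class computed alike allow for that much. On this step itself 44.7 kcal/mol with the median added gives 43.5 kcal/mol, 0.6 kcal/mol from the 44.1 kcal/mol at B3LYP-D3(BJ)/def2-SVP: within that allowance.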